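Question: how is the barrier of this reaction estimated from its class, and where does the estimate land beside the calculation?

How far can a class's median stand in for one of its members? The answer begins with the structures. The reactant `C[c:8]1[c:1](O)[c:4](C)[nH][c:3]1O` is a ring of five atoms: one nitrogen and four carbons. C1 and C3 carry a hydroxyl group, C4 and C8 a methyl group. C3 and C4 are the two carbons next to the nitrogen, and in the reactant they are not bonded to one another. In the product `C[C:8]1=[C:1](O)[C:4]2(C)N[C:3]12O` they are: C3-C4 forms. This new bond cuts across the old ring, so the product holds two fused rings, one of three atoms made of C3, C4 and the nitrogen, and one of four atoms made of C1, C4, C3 and C8. In the four-atom ring the drawing keeps one double bond, between C1 and C8. No bond is drawn as broken. The whole step reads `C[c:8]1[c:1](O)[c:4](C)[nH][c:3]1O>>C[C:8]1=[C:1](O)[C:4]2(C)N[C:3]12O`.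

What does it cost to pull C3 and C4 onto one another? One convention comes before the energies: unless something else is named, an energy here is an electronic energy at ωB97M-V/def2-TZVP on geometries from B3LYP-D3(BJ)/def2-SVP in the gas phase, and a barrier is counted from the minimum at the reactant end of the path. For this reaction the calculation finds a barrier of 81.9 kcal/mol in electronic energy above the minimum at the reactant end of the path at ωB97M-V/def2-TZVP//B3LYP-D3(BJ)/def2-SVP in the gas phase. Where does the product end up? The two ends of the path are separated by a reaction energy of 62.3 kcal/mol in electronic energy between the minima at the two ends of the path at ωB97M-V/def2-TZVP//B3LYP-D3(BJ)/def2-SVP in the gas phase. As for the place of the saddle point on the path, the transition state is early.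

Now the class, as somebody uses it who has nothing computed for the case itself. What makes these reactions one class, and over which reactions is it counted?

The members of the class share this much: C3-C4 forms, and C3-C8 and C1-C8 and C1-C4 change their bond order, from one reactant molecule, in the RGD1 data set, computed anew at B3LYP-D3(BJ)/def2-SVP. Nothing else is shared by rule. The numbers of the class are counted over the 37 reactions of this class from the RGD1 data set that we have computed anew, each with a path of our own that joins its two ends.

The anchor is a median barrier of the class of 84.2 kcal/mol in electronic energy above the minimum at the reactant end of the path. How wide is the spread around it? The spread runs from a 10th-percentile barrier of the class of 80.1 kcal/mol to a 90th-percentile barrier of the class of 96.4 kcal/mol.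

What does the card say for the present case when this case is taken out of the count? Here the class card's estimate of 84.4 kcal/mol for the barrier in electronic energy above the minimum at the reactant end of the path at ωB97M-V/def2-TZVP//B3LYP-D3(BJ)/def2-SVP in the gas phase, made without this reaction, came out 2.5 kcal/mol too high. How good is such an estimate across the class? The test of the card on itself yields a mean absolute error of 6.6 kcal/mol for the card's own estimate of the barrier in electronic energy (the median of the other members), each member left out in turn. As a count, for 16% of the members the left-out estimate lies within two kcal/mol of the calculated barrier.

The same procedure works for the geometry of the saddle point. How far apart are C3 and C4 there? The card holds a median C3-C4 length of 1.88 Å at the transition states of the class and a 90th-percentile C3-C4 length of 1.94 Å. The optimised saddle point of this reaction has a C3-C4 distance of 1.92 Å at the transition state. Set beside that length, the class card's estimate of 1.88 Å for C3-C4 at the transition state, made without this reaction, came out 0.04 Å too short.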